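A: Take a five-membered ring with adjacent nitrogens, joined through one of them to a carbon of a fused pair of six-membered rings, one of which holds a ring nitrogen: `CC(C)C[C@H](NC(=O)c1c[c:2](-[c:1]2ccccc2OC(F)(F)F)[n:7](-[c:3]2[cH:4]cnc3cc(Cl)cc[c:5]32)[n:6]1)C(=O)O`, molecule A.
B: What supplies the geometries?
A: The geometries and energies were produced by OrbMol v2, a neural network potential.
B: What flanks the moving bond?
A: Around N7-C3 of molecule A, C5 belongs to a fused ring, C4 bears a hydrogen, C2 bears an aryl ring and N6 is bare. The aryl ring on C2 holds a trifluoromethoxy group beside C1, the outer ring of the fused pair carries a chlorine, and an amide on the five-membered ring leads to an amino acid.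
B: Here the five-membered ring has three nitrogens, and one of them is bonded to the same kind of fused pair: `C[CH2:11][c:13]1nn[c:12](-[c:16]2ccc(-c3ccccc3)cc2)[n:17]1-[c:10]1[cH:9]cnc2cccc[c:14]21`, molecule B.
A: Around N17-C10 of molecule B, C13 bears a methylene carbon, C12 bears an aryl ring, C14 belongs to a fused ring and C9 bears a hydrogen. That methylene belongs to an ethyl group, and the aryl ring on C12 carries a further phenyl ring opposite C16.
B: This last one joins carbon to carbon, an imidazole to the pyridine ring of a fused pyridine and pyrrole: `CO[CH2:22][n:23]1c(-c2ccccc2)n[c:20](-[c:19]2ccc(F)cc2)[c:18]1-[c:26]1[c:24]2cc[nH]c2nc[cH:25]1`, molecule C.
A: Next to the axis of molecule C, C24 belongs to a fused ring, C25 bears a hydrogen, N23 bears a methylene carbon and C20 bears an aryl ring. The methylene carries a methoxy group, the ring on C20 has a fluorine opposite C19, and a phenyl ring sits on the carbon between the imidazole nitrogens.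
B: What do they share?
A: Each shows a biaryl-type turn through the plane.
B: Which atoms meet on the way through?
A: Going through the plane brings C2 of molecule A past C4 and N6 past C5. In the flat form of molecule B C13 lines up with C9, and C12 with C14. In the flat form of molecule C N23 lines up with C25, and C20 with C24.
B: How do the barriers rank?
A: Counting starts at the first minimum, with gas-phase electronic energy.
B: The path climbs to a saddle point 9.9 kcal/mol above the start for molecule A.
A: Each barrier comes from one starting conformer only.
B: What does the axis do along that path?
A: The twist of one ring against the other of molecule A goes from about 50° in the starting form to 5° at the top of the barrier and to about 60° in the final form. C2-C1 of molecule A turns as well on the way. Where C2 of molecule A passes C4, the nearest approach is C1···H4 at 2.23 Å.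
B: And the end point?
A: Counted from the start, the final form of molecule A is 2.8 kcal/mol higher.
B: The potential imitates ωB97M-V with def2-TZVPD.
A: The computation gives a barrier of 15.8 kcal/mol for molecule C.
B: How does that axis move?
A: At the top of the barrier the twist about C18-C26 of molecule C comes to 5°; it is about 55° in the starting form and about 55° in the final form. A turn about C20-C19 of molecule C comes with the motion. At the top of the barrier, where N23 of molecule C meets C25, H22···H25 is down to 1.77 Å. End minus start of molecule C comes to 0.2 kcal/mol, and the two count as level.
B: A single way over the top was computed in each molecule, and more may exist.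
A: The list ends with a barrier of 28.0 kcal/mol for molecule B.
B: And its axis?
A: The twist of one ring against the other of molecule B moves from about 65° through 15° at the top of the barrier to about 70°. The group joined through C12-C16 of molecule B turns as well. On the edge where C13 of molecule B faces C9, the closest contact at the top of the barrier is H11···H9 at 1.89 Å. End minus start of molecule B comes to 0.1 kcal/mol, and the two count as level.
B: Ranked by rising barrier: molecule A, molecule C, molecule B.
A: Molecule A turns about a bond from a ring with adjacent nitrogens, molecule B about a bond from a ring with three nitrogens, and molecule C about a bond between carbons.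
B: These are different molecules, so a gap in barrier need not come from the axis alone.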